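Bonds to make and break, as drawn in `c1ccc([CH:9]=[N+:7]=[N-:2])cc1.C[C:4]#[C:5]CC#N>>C[C:4]1=[C:5](CC#N)[C@@H:9](c2ccccc2)[N:7]=[N:2]1`: C9-C5 and N2-C4 form, and none breaks. As drawn, from left to right, this step is a 1,3-dipolar cycloaddition of a diazo compound to an alkyne.

Reading the labels off, for my own sake. C9 is the diazo carbon of `[N-:2]=[N+:7]=[CH:9]c1ccccc1`: it carries one hydrogen and the phenyl ring, and it is double-bonded to N7, the central nitrogen with the formal plus charge. N2 is the terminal nitrogen, with the formal minus charge. In `C[C:4]#[C:5]CC#N`, C4 and C5 are the two alkyne carbons: C4 carries the methyl group and C5 the cyanomethyl group. So the two ends of the diazo unit each pick up one alkyne carbon: C9 goes to C5, and N2 goes to C4.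

The ring in `C[C:4]1=[C:5](CC#N)[C@@H:9](c2ccccc2)[N:7]=[N:2]1` has five atoms, and it reads C4, C5, C9, N7, N2 and back to C4. C9-N7 drops to a single bond. C5-C4 is drawn triple in the alkyne and double in the ring. The formal charges on N7 and N2 are gone from the ring as drawn, and the two nitrogens are drawn doubly bonded to each other. C9 now has four different partners: hydrogen, the phenyl ring, N7 and C5. The methyl group stays on C4 and the cyanomethyl group on C5, with its cyano group unchanged.

Conventions for these notes: energies are given in electronic energy at B3LYP-D3(BJ)/def2-SVP in the gas phase and a barrier is counted from the complex of the two partners, unless something else is named. For the bonds, by bond order is meant the Wiberg bond order in the IAO basis.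

Now the path, starting from the reactant end. Where does the transition state lie? The transition state comes at 33% of the stretch of the path in which the bonds change. Is that transition state early or late? Early or late is judged here by the bond orders: on average the two forming bonds have come 27% of their way at the transition state (early under 40%, late over 60%), which makes it early; the place on the way, in per cent of the stretch, is a second measure. How high is the barrier? In the calculation the climb comes out as a 20.7 kcal/mol barrier at B3LYP-D3(BJ)/def2-SVP in the gas phase, in electronic energy, above the complex of the two partners. Right beside it stands a 22.5 kcal/mol barrier at ωB97M-V/def2-TZVP//B3LYP-D3(BJ)/def2-SVP in the gas phase, in electronic energy, above the complex of the two partners. Along the path the bonds change in one stage.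

Take the pair C9 and C5, and the pair N2 and C4: 49% into the stretch of the path in which the bonds change, the electronic energy at B3LYP-D3(BJ)/def2-SVP in the gas phase stands at 16.7 kcal/mol above the complex of the two partners; C9-C5 is 2.07 Å long (bond order 0.52), N2-C4 is 2.10 Å long (0.47).

The same two pairs again, C9 with C5 and N2 with C4: 98% into that stretch the energy stands at -30.1 kcal/mol; C9-C5 is 1.56 Å long (bond order 0.96), N2-C4 is 1.56 Å long (0.97).

From the point at 98% of that stretch the energy has 10.6 kcal/mol yet to fall to the minimum at the product end of the path. The step as a whole carries a reaction energy of -40.7 kcal/mol at B3LYP-D3(BJ)/def2-SVP in the gas phase, in electronic energy, between the minima at the two ends of the path.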